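How far does the barrier of this step move between two kinds of calculation, and what should I allow for on a next step of its class?

Start from the drawing, `C#[CH:7].C[N:6](O)[C:1](N)=O>>C#[C:7][N:6](C)O.N[CH:1]=O`, and from the groups on its reacting atoms: C7 is a carbon of a triple bond and bears H7, N6 bears a methyl group and a hydroxyl group, and C1 is a carbonyl carbon that also bears an amino group.

What changes in this step is this: a carbon-hydrogen bond forms, a carbon-nitrogen bond forms, a carbon-hydrogen bond breaks and a carbon-nitrogen bond breaks; the class of this step holds steps that start from two molecules, taken from a public data set and computed anew, that share one pattern of such changes with it.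

Of a structure only the changing bonds, and which of them have an atom in common, decide on membership; 9 non-hydrogen atoms is the largest member's size.

Two molecules start this step. One is ethyne, with C7 at one of its two ends. The other is a urea substituted on one nitrogen, and that nitrogen, N6, is joined to C1. H7 passes from C7 to C1: C7-H7 breaks and C1-H7 forms. N6 passes from C1 to C7: N6-C1 breaks and N6-C7 forms. At the saddle point, C1, H7, C7 and N6 make up a ring of four atoms. Two molecules come out. In one, N6 now bears an ethynyl group through its new bond to C7. The other is formamide, in which C1 now bears the former H7 in place of N6.

Both barriers are electronic energies in the gas phase, counted from the separated molecules, on geometries from B3LYP-D3(BJ)/def2-SVP. Between M06-2X/def2-TZVP and ωB97M-V/def2-TZVP this step's barrier moves by -0.1 kcal/mol: from 80.9 kcal/mol to 80.8 kcal/mol. That move has a median of +1.0 kcal/mol in its class (60 steps computed alike) and runs from -0.5 kcal/mol to +1.5 kcal/mol in eight of ten: this step lies inside that span. A median move of +1.0 kcal/mol is less than the scatter around it: the allowance counts for more than the median; what carries over to a next step computed alike is the barrier at M06-2X/def2-TZVP plus the class's median, with an allowance of 1.5 kcal/mol, as an estimate of the barrier at ωB97M-V/def2-TZVP: it held in eight of ten or more of these steps. With nothing added this step's barriers at M06-2X/def2-TZVP and at ωB97M-V/def2-TZVP lie 0.1 kcal/mol apart; with the median added the sum reads 81.9 kcal/mol and misses by 1.1 kcal/mol: within the allowance; on this step the median added makes the miss larger, not smaller. This step belongs to the 60 steps counted.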